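In `C=CC[N+:2](=[CH2:3])[O-:9]` the carbon C3 is an unsubstituted methylene end, doubly bonded to N2, which carries the allyl group and the oxygen O9. In `C/[CH:6]=[CH:7]/C=O` the alkene carbon C6 bears a methyl group and C7 bears the aldehyde group. The product `C=CC[N:2]1[CH2:3][C@@H:6](C)[C@H:7](C=O)[O:9]1` holds a ring of five atoms as drawn. C3-C6 forms and O9-C7 forms in the same step, while C3-N2 drops to a single bond and C6-C7 drops to a single bond.

From these structures the forecaster reasoned that the aldehyde group on the alkene should ease the addition. It reasoned that the methyl group on C6 would make the approach somewhat harder, while the plain methylene end at C3 was expected to add nothing against it. For the energy of reaction, the forecaster argued that trading two pi bonds for two sigma bonds should release energy. It thought that the lost delocalisation of both partners would take some of this back.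

A word on convention comes before any energy: what follows is electronic energy at ωB97M-V/def2-TZVP on geometries from B3LYP-D3(BJ)/def2-SVP in the gas phase wherever nothing else is named, with each barrier counted from the separated molecules. For the saddle point, whose reacting atoms form a ring of five atoms in the exo arrangement, with the aldehyde's carbonyl group s-cis to the C6-C7 double bond, the calculation finds a barrier of 10.4 kcal/mol in electronic energy above the separated molecules at ωB97M-V/def2-TZVP//B3LYP-D3(BJ)/def2-SVP in the gas phase. Concerning this height, the blind forecast of 15.5 kcal/mol for the barrier in electronic energy above the separated molecules at ωB97M-V/def2-TZVP//B3LYP-D3(BJ)/def2-SVP in the gas phase was 5.1 kcal/mol too high. The product side lies at a reaction energy of -32.4 kcal/mol in electronic energy between the separate, relaxed molecules of the two sides at ωB97M-V/def2-TZVP//B3LYP-D3(BJ)/def2-SVP in the gas phase. The blind forecast of -26.0 kcal/mol for the reaction energy in electronic energy between the separate, relaxed molecules of the two sides at ωB97M-V/def2-TZVP//B3LYP-D3(BJ)/def2-SVP in the gas phase was 6.4 kcal/mol too high.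

One saddle point can carry several such values, depending on the level applied to the same geometries: on the geometries optimised at B3LYP-D3(BJ)/def2-SVP, the saddle point's and those of the minima on both sides, the barrier in electronic energy above the separated molecules in the gas phase comes to 3.6 kcal/mol at B3LYP-D3(BJ)/def2-SVP, 9.9 kcal/mol at B3LYP-D3(BJ)/def2-TZVP, 11.0 kcal/mol at M06-2X/def2-TZVP and 10.4 kcal/mol at ωB97M-V/def2-TZVP. Against the geometry's own level the shifts can be quoted singly. In electronic energy in the gas phase, the change from B3LYP-D3(BJ)/def2-SVP to B3LYP-D3(BJ)/def2-TZVP//B3LYP-D3(BJ)/def2-SVP raises the barrier, counted from the separated molecules, by 6.3 kcal/mol. With the other functional, in electronic energy in the gas phase, the change from B3LYP-D3(BJ)/def2-SVP to M06-2X/def2-TZVP//B3LYP-D3(BJ)/def2-SVP raises the barrier, counted from the separated molecules, by 7.4 kcal/mol.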